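The question is how high the barrier of this step stands and what that number means. In `C[N-:9][N+:5]#[C:3]C(F)(F)F`, C3 carries the trifluoromethyl group, N9 carries a methyl group, and N5 stands between them. In `CC(=O)O[C:1]1=[CH:6]CCC1`, C1 carries the oxygen of the ester group, C6 carries one hydrogen, and both belong to a ring of five carbons. The bonds C3-C6 and N9-C1 form, and the product gains a five-membered ring of C1, C6, C3, N5 and N9.

As drawn, from left to right, this step is a 1,3-dipolar cycloaddition of a nitrile imine to an alkene.

From the structures one would expect the trifluoromethyl group to pull density from the dipole and the ester oxygen to push density onto C6. That match should help the step along. The forecaster thought that the new quaternary centre at C1 and the lost conjugation of the dipole would work against it. It reasoned that a nitrile imine has little intrinsic stabilization. The forecaster reasoned that the high-energy pi bond of the dipole and the pi bond of the alkene would be traded for sigma bonds. It expected a strongly downhill step.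

The level is ωB97M-V/def2-TZVP//B3LYP-D3(BJ)/def2-SVP in the gas phase and the energies are given in electronic energy, unless something else is named; a barrier is counted from the separated molecules. The saddle point of the step has a barrier in electronic energy above the separated molecules at ωB97M-V/def2-TZVP//B3LYP-D3(BJ)/def2-SVP in the gas phase that comes to 5.2 kcal/mol. The blind forecast of 11.0 kcal/mol for the barrier in electronic energy above the separated molecules at ωB97M-V/def2-TZVP//B3LYP-D3(BJ)/def2-SVP in the gas phase lies 5.8 kcal/mol over the calculated value.

Zero-point energy comes next, with a barrier in electronic energy with zero-point energy above the separated molecules at ωB97M-V/def2-TZVP//B3LYP-D3(BJ)/def2-SVP in the gas phase that comes to 5.9 kcal/mol. For enthalpy the calculation arrives at a barrier in enthalpy above the separated molecules at ωB97M-V/def2-TZVP//B3LYP-D3(BJ)/def2-SVP in the gas phase that comes to 5.6 kcal/mol.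

The free energy of activation is the difference in free energy between the saddle point and the separated reactants at a given temperature and standard state. Going from electronic energy to free energy (harmonic, 1 atm) at B3LYP-D3(BJ)/def2-SVP in the gas phase raises the barrier, counted from the separated molecules, by 14.6 kcal/mol. This leads to a barrier in free energy (harmonic, 1 atm) above the separated molecules at ωB97M-V/def2-TZVP//B3LYP-D3(BJ)/def2-SVP in the gas phase that comes to 19.8 kcal/mol. The treatment of the low modes comes next, with a barrier in free energy (low modes after Grimme, 1 atm) above the separated molecules at ωB97M-V/def2-TZVP//B3LYP-D3(BJ)/def2-SVP in the gas phase that comes to 20.4 kcal/mol. The standard state comes last, and its two counterparts are a barrier in free energy (harmonic, 1 M) above the separated molecules at ωB97M-V/def2-TZVP//B3LYP-D3(BJ)/def2-SVP in the gas phase that comes to 17.9 kcal/mol and a barrier in free energy (low modes after Grimme, 1 M) above the separated molecules at ωB97M-V/def2-TZVP//B3LYP-D3(BJ)/def2-SVP in the gas phase that comes to 18.5 kcal/mol.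

The product side of the step comes with a -80.8 kcal/mol reaction energy in electronic energy between the separate, relaxed molecules of the two sides at ωB97M-V/def2-TZVP//B3LYP-D3(BJ)/def2-SVP in the gas phase. The blind forecast of -50.0 kcal/mol for the reaction energy in electronic energy between the separate, relaxed molecules of the two sides at ωB97M-V/def2-TZVP//B3LYP-D3(BJ)/def2-SVP in the gas phase lies 30.8 kcal/mol over the calculated value.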